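`CS/[CH:5]=[CH:1]/[CH:4]=[CH2:2].C1COC([CH:7]=[O:3])O1`

I start with the groups. C5 carries a methylthio group. C2 is a bare methylene end. C7 is an aldehyde carbon, double-bonded to O3. C7 also carries a five-membered ring with two oxygens in it.

Here is the step as drawn: `CS/[CH:5]=[CH:1]/[CH:4]=[CH2:2].C1COC([CH:7]=[O:3])O1>>CS[C@H:5]1[CH:1]=[CH:4][CH2:2][C@@H:7](C2OCCO2)[O:3]1`.

I follow the bonds one at a time. C2-C7 forms. C5-O3 forms. The product ring has six members: O3, C5, C1, C4, C2 and C7. C7-O3 drops to a single bond. C1-C5 and C2-C4 each drop to a single bond. C4-C1 rises to a double bond. That settles what the step is.

As drawn, from left to right, this step is a hetero-Diels-Alder reaction of a diene with a heterodienophile.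

Now the forecaster's reasoning, before any number. The forecaster reasoned that the methylthio group would raise the occupied frontier orbital of the diene. It reasoned that C2 would be the nucleophilic end. The forecaster thought that the acetal would make C7 more electrophilic. That pairing should lower the barrier against a plain carbonyl. The forecaster judged carbonyl partners poorer than alkenes. It assumed that the bare molecules would get no outside help. For the reaction energy, the forecaster reasoned that trading pi bonds for sigma bonds should release energy. It expected less release than with an all-carbon partner because the carbonyl pi bond is strong.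

I need an energy now. What follows is electronic energy at ωB97M-V/def2-TZVP on geometries from B3LYP-D3(BJ)/def2-SVP in the gas phase, with each barrier counted from the separated molecules, wherever nothing else is named.

My base is a barrier of 13.6 kcal/mol above the separated molecules, in electronic energy at ωB97M-V/def2-TZVP//B3LYP-D3(BJ)/def2-SVP in the gas phase.

The blind forecast of 21.0 kcal/mol for the barrier in electronic energy above the separated molecules at ωB97M-V/def2-TZVP//B3LYP-D3(BJ)/def2-SVP in the gas phase was 7.4 kcal/mol too high.

I go on to the other kinds of energy. Zero-point energy is the vibrational energy that a molecule keeps even in its lowest state. With that term in, I get a barrier of 16.1 kcal/mol above the separated molecules, in electronic energy with zero-point energy at ωB97M-V/def2-TZVP//B3LYP-D3(BJ)/def2-SVP in the gas phase. Enthalpy comes next, with a barrier of 15.0 kcal/mol above the separated molecules, in enthalpy at ωB97M-V/def2-TZVP//B3LYP-D3(BJ)/def2-SVP in the gas phase. Free energy brings a barrier of 30.8 kcal/mol above the separated molecules, in free energy (harmonic, 1 atm) at ωB97M-V/def2-TZVP//B3LYP-D3(BJ)/def2-SVP in the gas phase. The treatment of the low modes gives a barrier of 30.9 kcal/mol above the separated molecules, in free energy (low modes after Grimme, 1 atm) at ωB97M-V/def2-TZVP//B3LYP-D3(BJ)/def2-SVP in the gas phase. The standard state is the last thing to settle, and I write down a barrier of 29.0 kcal/mol above the separated molecules, in free energy (low modes after Grimme, 1 M) at ωB97M-V/def2-TZVP//B3LYP-D3(BJ)/def2-SVP in the gas phase.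

Where does the count start? So far I have counted from the separated molecules. The two partners also form a complex, and I can count from there. That start gives a barrier of 16.5 kcal/mol above the complex of the two partners, in electronic energy at ωB97M-V/def2-TZVP//B3LYP-D3(BJ)/def2-SVP in the gas phase. For free energy I note a barrier of 19.8 kcal/mol above the complex of the two partners, in free energy (low modes after Grimme, 1 M) at ωB97M-V/def2-TZVP//B3LYP-D3(BJ)/def2-SVP in the gas phase.

Last, where the step leads.

The path shows a -27.6 kcal/mol reaction energy between the minima at the two ends of the path, in electronic energy at ωB97M-V/def2-TZVP//B3LYP-D3(BJ)/def2-SVP in the gas phase.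

The two sides show a -32.1 kcal/mol reaction energy between the separate, relaxed molecules of the two sides, in electronic energy at ωB97M-V/def2-TZVP//B3LYP-D3(BJ)/def2-SVP in the gas phase.

The blind forecast of -18.0 kcal/mol for the reaction energy in electronic energy between the separate, relaxed molecules of the two sides at ωB97M-V/def2-TZVP//B3LYP-D3(BJ)/def2-SVP in the gas phase was 14.1 kcal/mol too high.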